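On the left of `C[S:6]Cc1ccccc1Cl.CO[CH2:3][Br:9]>>CO[CH2:3][S@@+:6](C)Cc1ccccc1Cl.[Br-:9]`, S6 carries a methyl group and a methylene group, and that methylene joins it to a benzene ring with a chlorine on the neighbouring ring carbon. C3 is bonded to the oxygen of a methoxy group and to Br9. As drawn, from left to right, this step is a bimolecular alkylation of a sulfide by an alkyl halide to a sulfonium salt. The bond S6-C3 forms and the bond C3-Br9 breaks. The right side of the drawing has a formal positive charge on S6, which now bears three carbons, and a free bromide ion.

How high should the climb be, judged from these structures alone? The forecaster pictured sulfur attacking C3 from the side opposite Br9. The forecaster reasoned that the oxygen on C3 would pass lone-pair density into the empty orbital developing at C3. It argued that this should lower the barrier relative to a simple primary alkyl bromide. Bromide was thought to be a good leaving group. The forecaster thought the polar medium would stabilize the separating charge. It expected the benzylic arm with its chlorine to reduce the donor strength of the sulfide slightly.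

And where should the step end? The forecaster reasoned that neutral reactants would become a cation and a free anion. It expected both ions to be well solvated in the polar continuum. The sulfonium should gain further from the neighbouring oxygen. The forecaster concluded that the electronic energy should come out downhill from the separated reactants.

How high is the saddle point in the calculation? What follows is electronic energy at ωB97M-V/def2-TZVP on geometries from B3LYP-D3(BJ)/ma-def2-SVP (with p functions on hydrogen) in a conductor-like polarizable continuum model of acetonitrile wherever nothing else is named, with each barrier counted from the separated molecules; the geometries were optimised in that medium too. The calculation finds a barrier of 8.0 kcal/mol in electronic energy above the separated molecules at ωB97M-V/def2-TZVP//B3LYP-D3(BJ)/ma-def2-SVP (with p functions on hydrogen) in a conductor-like polarizable continuum model of acetonitrile. For the electronic barrier, the blind forecast of 9.0 kcal/mol for the barrier in electronic energy above the separated molecules at ωB97M-V/def2-TZVP//B3LYP-D3(BJ)/ma-def2-SVP (with p functions on hydrogen) in a conductor-like polarizable continuum model of acetonitrile was 1.0 kcal/mol too high, which counts as a hit.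

Does that figure change with the kind of energy? Zero-point energy is the first term to enter, and with it the saddle point has a barrier of 8.2 kcal/mol in electronic energy with zero-point energy above the separated molecules at ωB97M-V/def2-TZVP//B3LYP-D3(BJ)/ma-def2-SVP (with p functions on hydrogen) in a conductor-like polarizable continuum model of acetonitrile. Enthalpy comes next, with a barrier of 8.7 kcal/mol in enthalpy above the separated molecules at ωB97M-V/def2-TZVP//B3LYP-D3(BJ)/ma-def2-SVP (with p functions on hydrogen) in a conductor-like polarizable continuum model of acetonitrile. The free energy with harmonic vibrations brings a barrier of 18.1 kcal/mol in free energy (harmonic, 1 atm) above the separated molecules at ωB97M-V/def2-TZVP//B3LYP-D3(BJ)/ma-def2-SVP (with p functions on hydrogen) in a conductor-like polarizable continuum model of acetonitrile. Treating the low modes after Grimme gives a barrier of 20.4 kcal/mol in free energy (low modes after Grimme, 1 atm) above the separated molecules at ωB97M-V/def2-TZVP//B3LYP-D3(BJ)/ma-def2-SVP (with p functions on hydrogen) in a conductor-like polarizable continuum model of acetonitrile. The standard state of a free energy for dissolved molecules is the reference concentration or pressure to which every species is referred. On the molar standard state, the harmonic treatment gives a barrier of 16.2 kcal/mol in free energy (harmonic, 1 M) above the separated molecules at ωB97M-V/def2-TZVP//B3LYP-D3(BJ)/ma-def2-SVP (with p functions on hydrogen) in a conductor-like polarizable continuum model of acetonitrile. The treatment after Grimme on that state comes to a barrier of 18.5 kcal/mol in free energy (low modes after Grimme, 1 M) above the separated molecules at ωB97M-V/def2-TZVP//B3LYP-D3(BJ)/ma-def2-SVP (with p functions on hydrogen) in a conductor-like polarizable continuum model of acetonitrile.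

From where is the climb counted? So far every barrier has started at the separated molecules. The complex of the two partners is a second starting point, and from it the calculation has a barrier of 10.7 kcal/mol in electronic energy above the complex of the two partners at ωB97M-V/def2-TZVP//B3LYP-D3(BJ)/ma-def2-SVP (with p functions on hydrogen) in a conductor-like polarizable continuum model of acetonitrile. From the same complex, harmonic vibrations give a barrier of 11.3 kcal/mol in free energy (harmonic, 1 atm) above the complex of the two partners at ωB97M-V/def2-TZVP//B3LYP-D3(BJ)/ma-def2-SVP (with p functions on hydrogen) in a conductor-like polarizable continuum model of acetonitrile. The low modes after Grimme bring a barrier of 10.6 kcal/mol in free energy (low modes after Grimme, 1 atm) above the complex of the two partners at ωB97M-V/def2-TZVP//B3LYP-D3(BJ)/ma-def2-SVP (with p functions on hydrogen) in a conductor-like polarizable continuum model of acetonitrile.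

How far apart do the two zeros lie? Counted from the complex of the two partners the barrier in electronic energy at B3LYP-D3(BJ)/ma-def2-SVP (with p functions on hydrogen) in a conductor-like polarizable continuum model of acetonitrile is 3.8 kcal/mol higher than counted from the separated molecules. One caution: in a basis of this size each partner borrows the other's basis functions once the two are close, which lowers the complex and the transition state by a few kcal/mol against the separated molecules (basis-set superposition).

Where does the step lead? The path ends with a reaction energy in electronic energy between the minima at the two ends of the path at ωB97M-V/def2-TZVP//B3LYP-D3(BJ)/ma-def2-SVP (with p functions on hydrogen) in a conductor-like polarizable continuum model of acetonitrile that comes to -4.6 kcal/mol. The calculation also has a reaction energy in electronic energy between the minima at the two ends of the path at B3LYP-D3(BJ)/ma-def2-SVP (with p functions on hydrogen) in a conductor-like polarizable continuum model of acetonitrile that comes to -4.3 kcal/mol. The step closes on a reaction energy in electronic energy between the separate, relaxed molecules of the two sides at ωB97M-V/def2-TZVP//B3LYP-D3(BJ)/ma-def2-SVP (with p functions on hydrogen) in a conductor-like polarizable continuum model of acetonitrile that comes to -1.7 kcal/mol. The blind forecast of -8.0 kcal/mol for the reaction energy in electronic energy between the separate, relaxed molecules of the two sides at ωB97M-V/def2-TZVP//B3LYP-D3(BJ)/ma-def2-SVP (with p functions on hydrogen) in a conductor-like polarizable continuum model of acetonitrile was 6.3 kcal/mol too low.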